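`C/[N+:8]([O-:4])=[CH:5]/c1cccc(Cl)c1.C/[CH:1]=[CH:7]/C=O`

The ring in which the bonds change has five atoms, N8, O4, C7, C1 and C5, and the reaction as drawn is `C/[N+:8]([O-:4])=[CH:5]/c1cccc(Cl)c1.C/[CH:1]=[CH:7]/C=O>>C[N:8]1[O:4][C@@H:7](C=O)[C@H:1](C)[C@@H:5]1c1cccc(Cl)c1`. The step drawn here, read from left to right, is a 1,3-dipolar cycloaddition of a nitrone to an alkene. In the nitrone `C/[N+:8]([O-:4])=[CH:5]/c1cccc(Cl)c1`, N8 carries a methyl group and O4, and it holds the formal positive charge, while O4 holds the formal negative charge. C5 is joined to N8 by a double bond and carries a hydrogen atom and a meta-chlorophenyl group. In the alkene `C/[CH:1]=[CH:7]/C=O`, C1 carries a methyl group, C7 carries a formyl group, and the two carbon atoms are joined by a double bond.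

Two bonds form, C5-C1 and O4-C7. As drawn, C5-N8 drops to a single bond, and so does C1-C7. The ring of `C[C@H:1]1[C@H:7](C=O)[O:4][N:8](C)[C@H:5]1c1cccc(Cl)c1` then holds N8 bonded to O4 and C5, O4 to C7, C7 to C1 and C1 to C5. The transition state is endo, with the formyl group on C7 as the reference group, and s-cis, the oxygen of that carbonyl group lying on the same side of its bond to C7 as the double bond C1-C7. What the structures leave open is where on the path the transition state lies, how high it stands, and in which sequence C5-C1 and O4-C7 change.

The level is B3LYP-D3(BJ)/def2-SVP in the gas phase, the energies are given in electronic energy and a barrier is counted from the complex of the two partners, unless something else is named. Charges are IAO charges and bond orders are Wiberg bond orders in the IAO basis.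

Attention goes to the atom pairs C5 with C1 and O4 with C7, and once 4% of the stretch of the path in which the bonds change lies behind, the electronic energy at B3LYP-D3(BJ)/def2-SVP in the gas phase has come to 7.7 kcal/mol above the complex of the two partners; C5-C1 measures 2.66 Å (bond order 0.07), O4-C7 measures 2.57 Å (0.05).

Where on the path does the transition state lie? The transition state comes at 49% of the stretch of the path in which the bonds change. By the bond orders, is that position early, central or late? Early or late is judged here by the bond orders: on average the two forming bonds have come 43% of their way at the transition state (early under 40%, late over 60%), which makes it central; the place on the way, in per cent of the stretch, is a second measure. How high does the transition state stand? The calculation arrives at a barrier that comes to 20.1 kcal/mol in electronic energy above the complex of the two partners at B3LYP-D3(BJ)/def2-SVP in the gas phase. Beside it stands a barrier that comes to 22.9 kcal/mol in electronic energy above the complex of the two partners at ωB97M-V/def2-TZVP//B3LYP-D3(BJ)/def2-SVP in the gas phase.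

Which of the two new bonds has come further at the transition state? At the transition state, C5-C1 is further along than O4-C7. Do C5-C1 and O4-C7 change together or one after the other? Along the path C5-C1 changes before O4-C7. Bond by bond, C5-C1 reaches half of its change at 47% of the stretch of the path in which the bonds change, and O4-C7 reaches half of its change at 66% of that stretch. The path has a single stage.

C5 with C1 and O4 with C7 are the atoms to look at once more, and once 74% of the stretch of the path in which the bonds change lies behind, the electronic energy at B3LYP-D3(BJ)/def2-SVP in the gas phase has come to 13.1 kcal/mol above the complex of the two partners; C5-C1 measures 1.66 Å (bond order 0.84), O4-C7 measures 1.93 Å (0.56).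

The point at 74% of that stretch is not the path's end: its energy stands 19.8 kcal/mol above the minimum at the product end of the path. The calculation closes with a reaction energy that comes to -6.7 kcal/mol in electronic energy between the minima at the two ends of the path at B3LYP-D3(BJ)/def2-SVP in the gas phase. With the geometries unchanged, a better level, ωB97M-V/def2-TZVP, gives this step a reaction energy of -16.7 kcal/mol.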